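Which bonds are new and which are gone when the two molecules of `O=[C:5]=[CH:9]F.C[C:3]1=[CH:8]C1>>C[C@:3]12C[C@H:8]1[C:5](=O)[C@@H:9]2F` become one? On the ketene side, `O=[C:5]=[CH:9]F`, which is fluoroketene, a fluorine atom sits on C9, and the oxygen sits on C5. On the alkene side, `C[C:3]1=[CH:8]C1`, which is methylcyclopropene, a methyl group sits on C3, and C8 bears one hydrogen. The double bond of this molecule lies in a three-membered ring. The step drawn here, read from left to right, is a [2+2] cycloaddition of a ketene with an alkene to a cyclobutanone. The product side, `C[C@:3]12C[C@H:8]1[C:5](=O)[C@@H:9]2F`, is one molecule with a four-membered ring and a three-membered ring that share an edge. C3, C8 and C9 are drawn as stereocentres in the product. C9-C3 forms between the fluorine-bearing carbon and the methyl-bearing carbon. C5-C8 forms between the carbonyl carbon and the carbon with one hydrogen. C9-C5 drops to a single bond, and C8-C3 drops to a single bond. Each reaction energy is the difference between the separate, relaxed molecules of the two sides: what the product side has, less what the reactant side has; in this class two molecules become one; everything here is at B3LYP-D3(BJ)/def2-SVP in the gas phase, the geometries and harmonic frequencies too. The electronic reaction energy of this step, -65.4 kcal/mol, becomes -60.3 kcal/mol with zero-point energy: the correction amounts to +5.1 kcal/mol. Every vibration keeps some energy even at absolute zero, its zero-point energy; one molecule made from two has more vibrations than the two had together. Over all 22,029 computed steps in which two molecules become one, whatever their class, none larger than 28 non-hydrogen atoms, the middle one of the corrections is +4.5 kcal/mol; four in five stay between +3.4 kcal/mol and +5.6 kcal/mol; a step of an unknown class can go by this: add 4.5 kcal/mol to its electronic reaction energy, give or take 1.1 kcal/mol. That count is mostly of cycloadditions, though, and a whole class of any kind can lie outside its margin. Counting this class alone, 85 steps give a median correction of +4.1 kcal/mol, four in five between +3.5 kcal/mol and +5.0 kcal/mol; this step lies over that range. The class's rule gives a further step's reaction energy with zero-point energy as its electronic reaction energy plus 4.1 kcal/mol, give or take 0.9 kcal/mol, as far as that range reaches from the median; the two margins come from how far the corrections scatter; the error of the level itself is in neither. This step by the coarser rule: -60.9 kcal/mol, against -60.3 kcal/mol from the calculation, a gap of 0.6 kcal/mol, inside that rule's margin of 1.1 kcal/mol. The class's rule, worked likewise: -65.4 kcal/mol plus 4.1 kcal/mol gives -61.3 kcal/mol, 1.0 kcal/mol from the computed -60.3 kcal/mol, outside the class's margin of 0.9 kcal/mol; here the coarser rule comes nearer.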